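The forecaster thought first of a ring of six reacting atoms. I follow that thought on the drawn structures. The reactant is `CNC(=O)/[CH:2]=[CH:8]/[CH2:3][O:4][C:6](C)=[CH2:9]`. The product is `CNC(=O)[C@@H:2]([CH2:9][C:6](C)=[O:4])[CH:8]=[CH2:3]`. I walk round the atoms: C9, C6, O4, C3, C8, C2. C9-C2 forms. O4-C3 breaks. C6-O4 rises to a double bond, and C3-C8 rises to a double bond as well. C9-C6 drops to a single bond. C8-C2 drops to a single bond. C2 carries the amide group. C6 carries a methyl group. O4 ends as the oxygen of a ketone. That much anyone can read off the drawing.

Now the reasoning toward a barrier. The forecaster reasoned that both bond events would happen in one cyclic array, and that this should keep the barrier up despite the carbonyl won in the product. The path asked about is the boat. The forecaster expected eclipsing across the ring and poorer overlap between the two allylic fragments, so it expected the boat to cost extra over a chair. It thought the methyl group on C6 would help slightly. It thought the s-cis setting of the amide would add some stabilisation but should decide nothing.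

Then the geometry. The forecaster pictured the carbon-oxygen bond as already stretched at the saddle point, and it pictured the new carbon-carbon bond as still long. The forecaster argued that the amide would pull density from C2, so that bond formation there should come somewhat delayed. Each bond order was expected to stand near the middle of its change, so the forecaster expected a central transition state.

I commit to that and turn to the calculation, geometry to begin with. The saddle point is a boat of six reacting atoms, with the amide carbonyl s-cis to the reacting C8-C2 double bond, and with a single imaginary frequency of 408i cm-1. The bond to be made comes up in the optimised structure as C9-C2 measuring 2.42 Å at the transition state, on its way to C9-C2 measuring 1.54 Å at the product end of the path. On this distance, the blind forecast of 2.28 Å for C9-C2 at the transition state was 0.14 Å too short, which counts as a hit. Next the ether bond. It starts as O4-C3 measuring 1.42 Å at the reactant end of the path, and the saddle point has O4-C3 measuring 1.95 Å at the transition state. The forecast of 1.98 Å for O4-C3 was 0.03 Å too long, which counts as a hit.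

How far has each bond come? A convention is needed here: by bond order is meant the Wiberg bond order in the IAO basis, by charge the IAO charge, at B3LYP-D3(BJ)/def2-SVP. In the calculation, C9-C2 has made 28% of its change in bond order at the transition state. For the other bond, O4-C3 has made 57% of its change in bond order. Against the guess that each bond order would stand near the middle of its change, C9-C2 has come less far. I also note that on average the two forming and breaking bonds stand at 43% of their change in bond order. As for where the saddle point stands between the two sides: the blind forecast that the transition state would be central holds: the transition state is central.

Now the energies. One more convention: barriers are counted from the reactant at its lowest located minimum; unless something else is named they are given in electronic energy, in the gas phase, at ωB97M-V/def2-TZVP//B3LYP-D3(BJ)/def2-SVP. The step ends with a -21.2 kcal/mol reaction energy in electronic energy between the separate, relaxed molecules of the two sides at ωB97M-V/def2-TZVP//B3LYP-D3(BJ)/def2-SVP in the gas phase. How high is the climb? The saddle point stands at a barrier of 35.6 kcal/mol in electronic energy above the reactant at its lowest located minimum at ωB97M-V/def2-TZVP//B3LYP-D3(BJ)/def2-SVP in the gas phase. For the height, the blind forecast of 34.0 kcal/mol for the barrier in electronic energy above the reactant at its lowest located minimum at ωB97M-V/def2-TZVP//B3LYP-D3(BJ)/def2-SVP in the gas phase was 1.6 kcal/mol too low, which counts as a hit.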